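`C[C@H:3]1[C:5](c2ccccc2F)=[CH:9][CH2:2][S:6]1(=O)=O`

Start with the bonds at sulfur, C3-S6 and C2-S6, and with the three carbon-carbon bonds beside them, C3-C5, C5-C9 and C9-C2, all in this reaction: `C[C@H:3]1[C:5](c2ccccc2F)=[CH:9][CH2:2][S:6]1(=O)=O>>C/[CH:3]=[C:5](\c1ccccc1F)[CH:9]=[CH2:2].O=[S:6]=O`. The step drawn here, read from left to right, is a cheletropic loss of sulfur dioxide from a 3-sulfolene to a diene.

What is the reactant? It is `C[C@H:3]1[C:5](c2ccccc2F)=[CH:9][CH2:2][S:6]1(=O)=O`, a five-membered ring that runs S6, C3, C5, C9, C2 and back to S6. S6 carries two oxygens, each drawn with a double bond, and it is bonded to both C3 and C2. C3 is a stereocentre: it bears a methyl group and one hydrogen. C5 bears no hydrogen; its substituent is an aryl group, a benzene ring with fluorine on the carbon ortho to the point of attachment. C9 bears one hydrogen and is joined to C5 by the one carbon-carbon double bond of the ring. C2 is a methylene carbon.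

What has to happen? C3-S6 breaks and C2-S6 breaks, and S6 leaves with its two oxygens as `O=S=O`. Does any pair of atoms gain a bond that it lacked? No: the four ring carbons stay linked as they were, and what changes between them is bond order. C3-C5 rises to a double bond. C9-C2 rises to a double bond. C5-C9 drops to a single bond.

And what comes out? The organic product is `[CH2:2]=[CH:9]/[C:5](=[CH:3]/C)c1ccccc1F`, an open chain with two new carbon-carbon double bonds, linked through C5-C9. C3 keeps its methyl group and its hydrogen but is no longer a stereocentre, C5 keeps the aryl group, and C2 is now a terminal methylene end.

Both barriers count from the reactant at its lowest located minimum, at B3LYP-D3(BJ)/def2-SVP in the gas phase, with geometries and harmonic frequencies of that level; in this class one molecule passes through the saddle point. Vibrations keep half a quantum each even at absolute zero: the zero-point energy; its change on the way to the saddle point goes into the barrier. This reaction's barrier: 19.3 kcal/mol in electronic energy, 17.2 kcal/mol with zero-point energy; the correction is -2.1 kcal/mol. Four in five of 488 counted reactions of the class show a correction from -2.2 kcal/mol to -1.7 kcal/mol, median -2.0 kcal/mol. Among these reactions a correction of -2.0 kcal/mol brought the electronic barrier to the one with zero-point energy, within a margin of 0.3 kcal/mol, in at least four cases in five. Here: 17.3 kcal/mol with the median correction, 17.2 kcal/mol by the calculation: 0.1 kcal/mol apart, inside the margin. With the geometries unchanged, a better level, ωB97M-V/def2-TZVP, gives this step an electronic barrier of 32.7 kcal/mol.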